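How high is the barrier that separates the two sides of `[O-:3][C:5](C1=Cc2c(c(C)cc(Br)c2)O[C@@H]1C(F)(F)F)=O.C[CH2:4][Br:9]>>O=[C:5]([O:3][CH2:4]C)C1[C@H](Oc2c(C)cc(Br)cc2C=1)C(F)(F)F.[Br-:9]`?

Read the labels across the arrow. O3 is a carboxylate oxygen of the substrate, bonded to C5 and carrying the negative charge. C4 is the methylene carbon of the bromoethane, and it bears a methyl group and Br9. The O3-C4 bond forms and the C4-Br9 bond breaks. The drawing shows a substitution of halide by a carboxylate. C5 stands on a ring alkene carbon, next to the ring carbon that bears the trifluoromethyl group.

How long are the two changing bonds at the saddle point? In the bromoethane, the optimised structure has C4-Br9 measuring 1.98 Å at the start of the path. The transition state has 2.04 Å for O3-C4 and 2.48 Å for C4-Br9 in the transition state. The product side has O3-C4 at 1.47 Å in the path's last minimum.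

What angle do the three reacting atoms make at the transition state? The computation finds O3-C4-Br9 at 164° in the transition structure.

How far has each bond changed in that structure? For what comes next, the charges and the Wiberg bond orders were computed with GFN2-xTB. The saddle point has an O3-C4 bond order of 0.30 in the transition structure and a C4-Br9 bond order of 0.53. On the carboxylate side, the computed structure has a C5-O3 bond order of 1.39.

Which partner gives electrons? The substrate has given up charge at the transition state, and the bromoethane has taken up charge at the saddle point.

That leaves the height of the barrier. Geometries and energies were obtained with OrbMol v2, a neural network potential. As for the energies, gas-phase free energy (Grimme's treatment of low modes, 298 K, 1 atm) is meant, measured from the isolated molecules, if nothing else is said. The calculation gives this step a barrier of 17.3 kcal/mol. The path was followed from one initial conformer.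

Where does the step end? For the two sides, the computed figure is a reaction energy that comes to 0.5 kcal/mol between the isolated, relaxed molecules of the two sides. The potential aims to copy ωB97M-V/def2-TZVPD. In a polar solvent, which stabilises the halide ion, such an alkylation as a rule runs downhill; the uphill reaction energy holds for the gas phase.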